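Look at what has to be made and broken in `C[C@H:3]([N:7]=[C:1]=O)[OH:2]>>C/[CH:3]=[N:7]\[C:1](=O)[OH:2]`: O2-C1 forms and C3-O2 breaks. On the left, C3 carries the methyl group, a hydrogen, O2 with its own hydrogen, and N7; N7 is doubly bonded to C1, and C1 is doubly bonded to the other oxygen. On the right, O2, still with its hydrogen, is bonded to C1, and C1 keeps its double bond to the other oxygen. In the same step, N7-C1 drops to a single bond and C3-N7 rises to a double bond. C3 keeps the methyl group and its hydrogen throughout. Both sides hold the same atoms, so nothing is added and nothing is lost: the oxygen has changed carbons, and the double bond at the nitrogen has changed sides.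

At the saddle point the reacting atoms C3, O2, C1 and N7 form a ring of four atoms. That saddle point and the minima on both sides were optimised at B3LYP-D3(BJ)/def2-SVP, and every other level I take up is a single point on those same geometries.

Two questions come up for a chemist reading this. How high is the barrier at the level of the geometry, and where does the reaction energy come out? And how far do those numbers differ from level to level? I want a feel for how much this one barrier depends on the level named beside it.

The level is B3LYP-D3(BJ)/def2-SVP in the gas phase and the energies are given in electronic energy, unless something else is named; a barrier is counted from the minimum at the reactant end of the path. For the step as drawn, the calculation gives a 48.3 kcal/mol barrier in electronic energy above the minimum at the reactant end of the path at B3LYP-D3(BJ)/def2-SVP in the gas phase. For the two ends of the path, it arrives at a reaction energy in electronic energy between the minima at the two ends of the path at B3LYP-D3(BJ)/def2-SVP in the gas phase that comes to -0.4 kcal/mol.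

Next comes B3LYP/def2-SVP, which keeps the basis set of the geometry's level. This single point yields a 48.7 kcal/mol barrier in electronic energy above the minimum at the reactant end of the path at B3LYP/def2-SVP//B3LYP-D3(BJ)/def2-SVP in the gas phase. Beside it stands a reaction energy in electronic energy between the minima at the two ends of the path at B3LYP/def2-SVP//B3LYP-D3(BJ)/def2-SVP in the gas phase that comes to -0.1 kcal/mol. Set against B3LYP-D3(BJ)/def2-SVP, B3LYP/def2-SVP//B3LYP-D3(BJ)/def2-SVP moves the barrier, counted from the minimum at the reactant end of the path, by 0.3 kcal/mol, which counts as about the same, both in electronic energy in the gas phase.

Two levels remain, both with a different basis set from the two so far. The first of them yields a 51.7 kcal/mol barrier in electronic energy above the minimum at the reactant end of the path at M06-2X/def2-TZVP//B3LYP-D3(BJ)/def2-SVP in the gas phase. For the two minima there is a reaction energy in electronic energy between the minima at the two ends of the path at M06-2X/def2-TZVP//B3LYP-D3(BJ)/def2-SVP in the gas phase that comes to 0.3 kcal/mol. Set against B3LYP-D3(BJ)/def2-SVP, M06-2X/def2-TZVP//B3LYP-D3(BJ)/def2-SVP raises the barrier, counted from the minimum at the reactant end of the path, by 3.3 kcal/mol, both in electronic energy in the gas phase.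

The second yields a 47.5 kcal/mol barrier in electronic energy above the minimum at the reactant end of the path at ωB97M-V/def2-TZVP//B3LYP-D3(BJ)/def2-SVP in the gas phase. For the two minima there is a reaction energy in electronic energy between the minima at the two ends of the path at ωB97M-V/def2-TZVP//B3LYP-D3(BJ)/def2-SVP in the gas phase that comes to -1.5 kcal/mol. Set against B3LYP-D3(BJ)/def2-SVP, ωB97M-V/def2-TZVP//B3LYP-D3(BJ)/def2-SVP moves the barrier, counted from the minimum at the reactant end of the path, by 0.9 kcal/mol, which counts as about the same, both in electronic energy in the gas phase.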